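Exam question: for the reaction `CC/[CH:2]=[N+:1](/C)[O-:6].C/[CH:4]=[CH:5]/C(F)(F)F>>CC[C@H:2]1[N:1](C)[O:6][C@H:4](C)[C@H:5]1C(F)(F)F`, name the bonds that change, then follow the path from the reactant end and state where the transition state lies, how high the barrier is and how far the bond changes have come there.

Two bonds have to be made, C2-C5 and O6-C4, and no bond breaks as drawn. C2-N1 drops to a single bond, and C5-C4 drops to a single bond. N1-O6 is drawn single on both sides of the arrow. The step drawn here, read from left to right, is a 1,3-dipolar cycloaddition of a nitrone to an alkene.

The drawing gives the rest of the setting. In the nitrone, C2 carries an ethyl group and one hydrogen. N1 carries a methyl group and bears the formal positive charge, and O6 bears the formal negative charge. In the alkene, C4 carries a methyl group and one hydrogen, and C5 carries a trifluoromethyl group and one hydrogen. The drawn product holds a ring of five atoms, running N1, C2, C5, C4, O6 and back to N1, and it carries no formal charges. The transition state on this path is endo, with the methyl group on C4 as the reference group.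

For the energies, unless something else is named, an energy here is an electronic energy at B3LYP-D3(BJ)/def2-SVP in the gas phase and a barrier is counted from the complex of the two partners. For the bonds, charges are IAO charges and bond orders are Wiberg bond orders in the IAO basis. Along the path the bonds change in one stage.

The atoms to watch are C2 and C5, and O6 and C4. Once 1% of the stretch of the path in which the bonds change lies behind, the electronic energy at B3LYP-D3(BJ)/def2-SVP in the gas phase has come to 7.5 kcal/mol above the complex of the two partners; C2-C5 measures 2.86 Å (bond order 0.04), O6-C4 measures 2.57 Å (0.06).

Where does the transition state lie? The transition state is reached at 53% of the stretch of the path in which the bonds change.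

What are the lengths and bond orders of C2-C5 and O6-C4 at that point? Once 53% of the stretch of the path in which the bonds change lies behind, the electronic energy at B3LYP-D3(BJ)/def2-SVP in the gas phase has come to 18.6 kcal/mol above the complex of the two partners; C2-C5 measures 2.27 Å (bond order 0.35), O6-C4 measures 2.04 Å (0.38).

How high is the barrier? The climb comes to a barrier of 18.6 kcal/mol above the complex of the two partners, in electronic energy at B3LYP-D3(BJ)/def2-SVP in the gas phase. Beside it stands a barrier of 22.2 kcal/mol above the complex of the two partners, in electronic energy at ωB97M-V/def2-TZVP//B3LYP-D3(BJ)/def2-SVP in the gas phase.

How far have the bond changes come at the transition state? Judged by how far the bond changes have come at the transition state, 39% on average (under 40% early, over 60% late), the transition state is early; the per cent of the stretch says where it lies on the way, which is another measure.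

Now the other side of the transition state, with the same two pairs of atoms, C2 and C5, and O6 and C4. Once 97% of the stretch of the path in which the bonds change lies behind, the electronic energy at B3LYP-D3(BJ)/def2-SVP in the gas phase has come to 8.5 kcal/mol below the complex of the two partners; C2-C5 measures 1.71 Å (bond order 0.89), O6-C4 measures 1.53 Å (0.87). The path goes on beyond the point at 97% of that stretch: the energy there is still 11.4 kcal/mol above the minimum at the product end of the path. The calculation gives a reaction energy of -19.9 kcal/mol between the minima at the two ends of the path, in electronic energy at B3LYP-D3(BJ)/def2-SVP in the gas phase.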